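Bonds to make and break, read straight off the drawing `CC(=O)OC[C:6]#[N+:8][N-:9][C:2](C)=[O:1]>>CC(=O)OC[c:6]1[o:1][c:2](C)[n:9][n:8]1`: C6-O1 is the one bond to make, and none has to break. As drawn, from left to right, this step is a ring closure of an N-acyl nitrile imine to a 1,3,4-oxadiazole.

Left side first: one open chain. C6 carries the acetoxymethyl group, an acetate ester joined through its oxygen to a methylene carbon, and that methylene carbon is the substituent on C6. C6 is triple-bonded to N8. N8 has a formal plus charge, and its neighbour N9 has a formal minus charge. N9 is also bonded to the acyl carbon C2, which bears a methyl group and a double bond to O1. C6 and O1 stand at the two ends of this stretch, with N8, N9 and C2 between them.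

Right side: a neutral molecule, with both formal charges gone. It holds a five-membered ring with one oxygen and two nitrogens. In the drawn ring, C2-O1 drops to a single bond and N9-C2 rises to a double bond. C6-N8 is a triple bond on the left and a double bond on the right. O1 is the ring oxygen, flanked by C2 and C6.

Both levels are run on one set of geometries, from B3LYP-D3(BJ)/def2-SVP; electronic energies in the gas phase are used throughout; a reaction energy is the difference between the reactant and the product, each at its lowest located minimum. This step's reaction energy reads -34.2 kcal/mol at B3LYP-D3(BJ)/def2-SVP and -33.3 kcal/mol at B3LYP-D3(BJ)/def2-TZVP, a shift of +0.9 kcal/mol. In this class, with 134 steps counted, the same change of level shifts the reaction energy by +0.9 kcal/mol in the median, by +0.1 kcal/mol to +1.4 kcal/mol in eight of ten; this step, one of those counted, lies inside that span. For a further step of this class, add 0.9 kcal/mol to the value at B3LYP-D3(BJ)/def2-SVP, and the result estimates that step's reaction energy at B3LYP-D3(BJ)/def2-TZVP, usually to within 0.8 kcal/mol, as far as that span reaches from the median; the margin is on the shift between the two levels alone, not on how accurate either level is. Worked on this step, -34.2 kcal/mol plus 0.9 kcal/mol makes -33.3 kcal/mol: the value at B3LYP-D3(BJ)/def2-TZVP, to the tenth.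

How often such an estimate holds was counted on some computed cases of the class; for further cases it may hold less often.

With the geometries unchanged, a better level, ωB97M-V/def2-TZVP, gives this step a reaction energy of -42.7 kcal/mol.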